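Start with what sits on the reacting atoms, because that is what a chemist sees first. The diazo partner is `C[C:7](C)=[N+:4]=[N-:6]`. Its end carbon C7 carries two methyl groups, and at the far end of the chain stands N6, which carries nothing. The alkyne is `CCCC[C:9]#[CH:3]`. One of its carbons, C9, carries the butyl chain, and the other, C3, carries a hydrogen.

The two ends of the diazo unit have to reach the two alkyne carbons, and there are two ways of lining them up. The first is the substituted carbon at nitrogen path, `C[C:7](C)=[N+:4]=[N-:6].CCCC[C:9]#[CH:3]>>CCCC[C:9]1=[CH:3][C:7](C)(C)[N:4]=[N:6]1`, in which C7-C3 forms and N6-C9 forms. The second is the substituted carbon at carbon path, `C[C:7](C)=[N+:4]=[N-:6].CCCC[C:9]#[CH:3]>>CCCC[C:9]1=[CH:3][N:6]=[N:4][C:7]1(C)C`, in which C7-C9 forms and N6-C3 forms. Two bonds form on each path, and each product has a five-membered ring holding N4 and N6 side by side. As drawn, C7-N4 drops to a single bond on both paths, and C3-C9 drops to a double bond.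

The forecaster reasoned that the two methyl groups would push electron density onto C7 and that C7 would be the nucleophilic end. The forecaster thought that the butyl group would polarize the triple bond and that C3 would be the more electrophilic carbon, a ranking that is probably mistaken, since an alkyl group usually makes the terminal carbon the more electron-rich one. From that premise, the forecaster argued that joining C7 to C3 and N6 to C9 would give the best orbital match. The forecaster reasoned that pairing C7 with C9 would press the methyl groups against the butyl chain and, on the same premise, would use the poorer orbital pairing. The forecaster expected that the substituted carbon at nitrogen path would have the lower barrier, and it guessed a size for the gap.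

For everything below, the setting, unless another is named: electronic energy, ωB97M-V/def2-TZVP//B3LYP-D3(BJ)/def2-SVP, the gas phase, with a barrier measured from the separated molecules. The blind forecast that the substituted carbon at nitrogen path would have the lower barrier holds: the barrier in electronic energy above the separated molecules at ωB97M-V/def2-TZVP//B3LYP-D3(BJ)/def2-SVP in the gas phase on the substituted carbon at carbon path, 14.3 kcal/mol, is higher than that on the substituted carbon at nitrogen path, 12.7 kcal/mol. The blind forecast of 2.5 kcal/mol for the gap by which the substituted carbon at nitrogen path would lie below the other, both barriers taken in electronic energy above the separated molecules at ωB97M-V/def2-TZVP//B3LYP-D3(BJ)/def2-SVP in the gas phase, came out 0.9 kcal/mol too large, which counts as a hit.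

Now to the top of each path. For how far the bonds have come there, the bond orders are of Wiberg's kind, in the IAO basis and the charges are IAO charges, at B3LYP-D3(BJ)/def2-SVP. The transition state is early in both paths. Start with the new bonds on the route that puts the butyl carbon next to nitrogen. C7-C3 stands at 28% of its change in bond order at the transition state of the substituted carbon at nitrogen path, and N6-C9 stands at 21% of its change in bond order. The other route has its own pair of new bonds to look at. C7-C9 stands at 27% of its change in bond order at the transition state of the substituted carbon at carbon path, and N6-C3 stands at 24% of its change in bond order.

With both routes laid out, the substituted carbon at nitrogen path is favoured over the substituted carbon at carbon path, of the paths computed. In numbers, the barrier in electronic energy above the separated molecules at ωB97M-V/def2-TZVP//B3LYP-D3(BJ)/def2-SVP in the gas phase of the substituted carbon at nitrogen path lies 1.6 kcal/mol below that of the substituted carbon at carbon path.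

What do the two transition states look like atom by atom? At the dimethyl carbon, the charge on C7 at the transition state of the substituted carbon at carbon path, 0.03 e, and that at the transition state of the substituted carbon at nitrogen path, 0.04 e, are about the same. The alkyne carbons C3 and C9 carry -0.27 e on C3 at the transition state of the substituted carbon at nitrogen path and -0.06 e on C9, and N6 there carries -0.13 e on N6. Across the fork, C3 and C9 carry -0.26 e on C3 at the transition state of the substituted carbon at carbon path and -0.07 e on C9, and N6 carries -0.11 e on N6.

The two rings at the end of the paths are worth a look as well: the reaction energy in electronic energy between the separate, relaxed molecules of the two sides at ωB97M-V/def2-TZVP//B3LYP-D3(BJ)/def2-SVP in the gas phase on the substituted carbon at carbon path, -59.8 kcal/mol, and that on the substituted carbon at nitrogen path, -60.3 kcal/mol, are about the same. Last comes the pair of barriers at the level used for the geometries: the barrier in electronic energy above the separated molecules at B3LYP-D3(BJ)/def2-SVP in the gas phase on the substituted carbon at nitrogen path, 9.9 kcal/mol, is lower than that on the substituted carbon at carbon path, 11.6 kcal/mol.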